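`C=CC[N+:3](=[CH2:2])[O-:4].C[C:9](C)=[CH2:1]`

Two bonds have to be made in this step, C2-C1 and O4-C9, and none has to be broken. In `C=CC[N+:3](=[CH2:2])[O-:4]` the methylene carbon C2 is doubly bonded to N3, which bears a formal positive charge, an allyl group and the negatively charged oxygen O4. In `C[C:9](C)=[CH2:1]` the methylene carbon C1 is doubly bonded to C9, the carbon that holds the two methyl groups. As C2-C1 forms and O4-C9 forms, C2-N3 drops to a single bond and C1-C9 drops to a single bond. The formal charges on nitrogen and oxygen are gone in `C=CC[N:3]1[CH2:2][CH2:1][C:9](C)(C)[O:4]1`, whose ring has five members, with the two methyl groups on the carbon next to oxygen. The allyl group takes no part in the bond changes.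

At the saddle point the reacting atoms C1, C2, N3, O4 and C9 form a ring of five atoms. The saddle point and the minima on both sides of it were optimised at B3LYP-D3(BJ)/def2-SVP in the gas phase. All other levels discussed for this case are single points on those structures.

Two questions are open. How high is the barrier at the level of the geometries? By how much does that number differ when the same structures are evaluated at each of the other four levels?

A convention comes before any energy: barriers are counted from the separated molecules; unless something else is named they are given in electronic energy, in the gas phase, at B3LYP-D3(BJ)/def2-SVP.

The shifts are taken from the level of the geometries. As for the parent level that lacks the correction term in its name, going from B3LYP-D3(BJ)/def2-SVP to B3LYP/def2-SVP//B3LYP-D3(BJ)/def2-SVP, in electronic energy in the gas phase, raises the barrier, counted from the separated molecules, by 7.8 kcal/mol. For the next level in the series, going from B3LYP-D3(BJ)/def2-SVP to M06-2X/6-31G(d)//B3LYP-D3(BJ)/def2-SVP, in electronic energy in the gas phase, raises the barrier, counted from the separated molecules, by 1.6 kcal/mol. The remaining two levels share one name up to the basis set. With the basis set of the geometries, going from B3LYP-D3(BJ)/def2-SVP to ωB97X-D/def2-SVP//B3LYP-D3(BJ)/def2-SVP, in electronic energy in the gas phase, raises the barrier, counted from the separated molecules, by 2.4 kcal/mol. With the other basis set, going from B3LYP-D3(BJ)/def2-SVP to ωB97X-D/def2-TZVP//B3LYP-D3(BJ)/def2-SVP, in electronic energy in the gas phase, raises the barrier, counted from the separated molecules, by 7.0 kcal/mol.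

The barriers themselves can then be set out in the same order of levels. For this cycloaddition, keeping the structures of the saddle point and of the minima on both sides as B3LYP-D3(BJ)/def2-SVP gave them, the barrier in electronic energy above the separated molecules in the gas phase is 6.7 kcal/mol at B3LYP-D3(BJ)/def2-SVP, 14.5 kcal/mol at B3LYP/def2-SVP, 8.3 kcal/mol at M06-2X/6-31G(d), 9.0 kcal/mol at ωB97X-D/def2-SVP and 13.7 kcal/mol at ωB97X-D/def2-TZVP.

The reaction energies form a separate matter, and what is shown covers these five levels and this one case. At the level of the geometries the calculation finds a reaction energy of -33.0 kcal/mol in electronic energy between the separate, relaxed molecules of the two sides at B3LYP-D3(BJ)/def2-SVP in the gas phase. Its parent level yields a reaction energy of -26.0 kcal/mol in electronic energy between the separate, relaxed molecules of the two sides at B3LYP/def2-SVP//B3LYP-D3(BJ)/def2-SVP in the gas phase. Next in the series stands a reaction energy of -43.7 kcal/mol in electronic energy between the separate, relaxed molecules of the two sides at M06-2X/6-31G(d)//B3LYP-D3(BJ)/def2-SVP in the gas phase. The fourth level returns a reaction energy of -40.0 kcal/mol in electronic energy between the separate, relaxed molecules of the two sides at ωB97X-D/def2-SVP//B3LYP-D3(BJ)/def2-SVP in the gas phase. The series closes with a reaction energy of -33.8 kcal/mol in electronic energy between the separate, relaxed molecules of the two sides at ωB97X-D/def2-TZVP//B3LYP-D3(BJ)/def2-SVP in the gas phase.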